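The forecaster could see the two structures and the list of bonds that change, but it had no number from any calculation. What it had in view was this: `C1N2C[C@@H]([C@@H](C2)c2c[n:8]cc(CC)n2)C1.c1c([CH2:9][Br:5])ccc(c1)F>>C(c1nc([C@@H]2CN3CC[C@H]2C3)c[n+:8]([CH2:9]c2ccc(F)cc2)c1)C.[Br-:5]`.

What happens here is a substitution of halide by the ring nitrogen of a pyridine-type heteroarene.

What do the drawings show? N8 sits in a six-membered ring that holds a second nitrogen. C9 is the methylene carbon between the fluorinated ring and Br5. N8-C9 forms and C9-Br5 breaks. The products are a ring cation with a positive N8, and bromide.

What barrier should these structures carry? The forecaster reasoned that two neutral molecules would become a cation and an anion in one displacement. It reasoned that only the attraction between the ions would offset the separating charge. The forecaster expected bromide to be a good leaving group. It thought the benzylic carbon should be activated. It reasoned that N8 would be a weak nucleophile since the second ring nitrogen would withdraw electron density. The forecaster judged these factors against each other to reach a single figure for the barrier.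

What should the two changing bonds look like at the transition state? The forecaster expected C9-Br5 to be greatly stretched, reflecting substantial ionisation. It reasoned that a weak nucleophile and a benzylic centre should favour a somewhat loose transition state. The forecaster thought N8-C9 should be fairly advanced but clearly longer than in the product.

How high is the barrier in the calculation? The origin of both geometries and energies is OrbMol v2, a neural network potential. Counting starts at the two partners' complex, with gas-phase electronic energy, where nothing else is named. For this step the calculation returns a barrier that comes to 33.4 kcal/mol. The blind guess of 27.0 kcal/mol for the barrier came out 6.4 kcal/mol too low. The barrier belongs to one starting conformer.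

How far have the two bonds changed at the saddle point? GFN2-xTB gave charges and Wiberg bond orders. The optimised structure has N8-C9 with a bond order of 0.40 in the transition state beside C9-Br5 with a bond order of 0.40.

What of the lengths, beginning with the new bond? Here the computed structures show N8-C9 of length 1.49 Å in the path's last minimum and an N8-C9 distance of 1.91 Å at the saddle. The forecast of 2.02 Å for N8-C9 turned out 0.11 Å too long.

And the bond to bromine? For this one the computation gives C9-Br5 of length 1.96 Å at the reactant end of the path and a C9-Br5 distance of 2.61 Å at the saddle point. The guess of 2.55 Å for C9-Br5 lay 0.06 Å too short. The potential approximates ωB97M-V with def2-TZVPD.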